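`CC(C)(C)[B:3](C)[CH2:7][C:1]#[N:4]`

As drawn, boron B3 carries three groups: a tert-butyl group, a methyl group and the methylene carbon C7. C7 in turn is bonded to C1 of the cyano group, whose other atom is N4. Nothing but those two alkyl groups and C7 sits on B3, and N4 bears no substituent at all. What does the drawing ask of these atoms? The step to examine is `CC(C)(C)[B:3](C)[CH2:7][C:1]#[N:4]>>CC(C)(C)[B:3](C)[N:4]=[C:1]=[CH2:7]`. On the right, B3 stands on N4, and C7 is a methylene end doubly bonded to C1. So the B3-N4 bond forms and the B3-C7 bond breaks in the same step, while C7-C1 rises to a double bond and C1-N4 drops to a double bond.

As drawn, from left to right, this step is a 1,3 shift of boron from carbon to nitrogen in alpha-boryl nitriles.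

What should one believe before any number? The forecaster pictured B3 as an electron-deficient centre with an empty orbital, and it pictured N4 as the holder of a lone pair. The forecaster reasoned that the partial loss of B3-C7 and the disruption of the triple bond would cost energy. It argued that the new B3-N4 bond would pay some of that back. The forecaster guessed a height for the barrier from that balance. The forecaster expected nitrogen to coordinate to boron first, and it expected the B3-C7 bond to lengthen only then. The transition state should lie roughly midway, and the whole change should run as a single event through one saddle point.

Each of those claims needs testing against the calculation. What follows is electronic energy at B3LYP-D3(BJ)/def2-SVP in the gas phase, with each barrier counted from the minimum at the reactant end of the path, wherever nothing else is named. Charges are IAO charges and bond orders are Wiberg bond orders in the IAO basis.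

Where does the transition state lie? The transition state is reached at 47% of the stretch of the path in which the bonds change. And what do B3-N4 and B3-C7 look like at that spot? At 47% of the stretch of the path in which the bonds change, the electronic energy at B3LYP-D3(BJ)/def2-SVP in the gas phase is 25.5 kcal/mol above the minimum at the reactant end of the path, with B3-N4 at 1.69 Å (bond order 0.61), B3-C7 at 2.11 Å (0.41).

What height does the barrier come to? The answer comes as a barrier of 25.3 kcal/mol above the minimum at the reactant end of the path, in electronic energy at ωB97M-V/def2-TZVP//B3LYP-D3(BJ)/def2-SVP in the gas phase. Beside it stands a barrier of 25.5 kcal/mol above the minimum at the reactant end of the path, in electronic energy at B3LYP-D3(BJ)/def2-SVP in the gas phase. The blind forecast of 24.0 kcal/mol for the barrier in electronic energy above the minimum at the reactant end of the path at B3LYP-D3(BJ)/def2-SVP in the gas phase proved 1.5 kcal/mol too low, which counts as a hit.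

On the place of the saddle point, the blind forecast that the transition state would be central holds: the two forming and breaking bonds have made 55% of their change in bond order at the transition state, on average: by that measure (under 40% early, over 60% late) it is central; where it lies on the way, in per cent of the stretch, is another measure. Do the two bonds at boron change together or one after the other? The blind forecast that B3-N4 would change before B3-C7 along the path stays open: the calculation does not settle it. The forecast that the path would run in one stage holds: along the path the bonds change in one stage.

What remains of B3-C7 further along, and how firm is B3-N4 there? At 74% of the stretch of the path in which the bonds change, the electronic energy at B3LYP-D3(BJ)/def2-SVP in the gas phase is 17.9 kcal/mol above the minimum at the reactant end of the path, with B3-N4 at 1.52 Å (bond order 0.88), B3-C7 at 2.72 Å (0.11).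

The path goes on beyond the point at 74% of that stretch: the energy there is still 26.0 kcal/mol above the minimum at the product end of the path. The calculation gives a reaction energy of -8.1 kcal/mol between the minima at the two ends of the path, in electronic energy at B3LYP-D3(BJ)/def2-SVP in the gas phase. On the same geometries the more reliable ωB97M-V/def2-TZVP gives this step a reaction energy of -1.0 kcal/mol.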